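At the reactant end of the path the two partners are still separate molecules, held in one complex: the nitrone `C/[N+:8]([O-:9])=[CH:4]/C1CC1` and the alkene `COC[CH:6]=[CH2:2]`. The step as drawn is `C/[N+:8]([O-:9])=[CH:4]/C1CC1.COC[CH:6]=[CH2:2]>>COC[C@H:6]1[C@H:4](C2CC2)[N:8](C)[O:9][CH2:2]1`. The step drawn here, read from left to right, is a 1,3-dipolar cycloaddition of a nitrone to an alkene.

I read a drawing like this by keeping the books on its bonds. Start with the nitrone. C4 carries the cyclopropyl ring and one hydrogen, and it is double-bonded to N8. N8 carries the methyl group and the formal plus charge, and O9 sits on N8 with the formal minus charge. In the alkene, C6 carries the methoxymethyl group and C2 is the bare methylene end.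

Now the right-hand side. C4 is joined to C6 and O9 is joined to C2, so two new bonds form and a ring of five atoms closes: C4, N8, O9, C2 and C6. C4-N8 drops to a single bond, and C6-C2 drops to a single bond. C4 still carries the cyclopropyl ring, C6 the methoxymethyl group and N8 the methyl group. N8 and O9 stay joined, now with no formal charges. C4 and C6 are both stereocentres in the drawing. The path in this calculation is the endo one, with methoxymethyl as the reference group.

Two house rules for the numbers. Unless something else is named, barriers are counted from the complex of the two partners and given in electronic energy, in the gas phase, at B3LYP-D3(BJ)/def2-SVP. Also, by bond order is meant the Wiberg bond order in the IAO basis.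

The atoms to watch along the path are C4 with C6, and O9 with C2. 1% into the stretch of the path in which the bonds change, the electronic energy at B3LYP-D3(BJ)/def2-SVP in the gas phase stands at 4.6 kcal/mol above the complex of the two partners; C4-C6 is 2.71 Å long (bond order 0.05), O9-C2 is 2.53 Å long (0.07).

How high is the top of the climb? The calculation gives a barrier that comes to 15.7 kcal/mol above the complex of the two partners, in electronic energy at B3LYP-D3(BJ)/def2-SVP in the gas phase. Beside it stands a barrier that comes to 18.4 kcal/mol above the complex of the two partners, in electronic energy at ωB97M-V/def2-TZVP//B3LYP-D3(BJ)/def2-SVP in the gas phase.

Where does the transition state lie on the way? 51% of the stretch of the path in which the bonds change lies before the transition state.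

How far have the two forming bonds come at that point? At the transition state the two forming bonds stand, on average, at 41% of their change in bond order; under 40% counts as early and over 60% as late, so it is central; the per cent of the stretch measures something else, the place on the way. The path has a single stage.

Then look again at the same two pairs, C4 with C6 and O9 with C2. 74% into the stretch of the path in which the bonds change, the electronic energy at B3LYP-D3(BJ)/def2-SVP in the gas phase stands at 7.7 kcal/mol above the complex of the two partners; C4-C6 is 1.87 Å long (bond order 0.73), O9-C2 is 1.83 Å long (0.68). The path goes on beyond the point at 74% of that stretch: the energy there is still 28.1 kcal/mol above the minimum at the product end of the path. The step has a -20.4 kcal/mol reaction energy between the minima at the two ends of the path, in electronic energy at B3LYP-D3(BJ)/def2-SVP in the gas phase.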